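How high is the barrier of the step `CC(C)C[C:3](=[CH2:1])[CH2:5][S@@+:4](C)[CH2-:8]>>CC(C)C[C:3]([CH2:1][CH2:8][S:4]C)=[CH2:5]`, how long are the two changing bonds at the transition state, and how far along the path does that transition state stand?

The forecaster could see the structures, the bonds that change, the level, the medium and this question, and it could see no number of the calculation. In the reactant, S4 carries a formal positive charge and three carbon neighbours: a methyl group, the methylene C8 with its formal negative charge, and the allylic methylene C5. C5 is joined to C3, and C3 bears the isobutyl group and a double bond to the terminal methylene C1. In the drawn product no formal charge remains: S4 is a neutral sulfur between the methyl group and C8. C1-C8 forms and C5-S4 breaks. C1-C3 drops to a single bond, and C3-C5 rises to a double bond. Counting from C8 through S4, C5 and C3 to C1, and back to C8 along the new bond, gives a ring of five atoms at the transition state.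

As drawn, from left to right, this step is a [2,3]-sigmatropic rearrangement of an allylic sulfonium or ammonium ylide.

The forecaster pictured a single cyclic shift in which the ylide lone pair, the carbon-sulfur bond and the alkene bond would all reorganise at once. The forecaster reasoned that a gas-phase zwitterion turning into a neutral thioether would have a large driving force. The forecaster concluded that so strong a release of energy would place the transition state early, with the forming and the breaking bond both only modestly advanced. The forecaster judged the zwitterionic reactant to be high in energy, and it expected a low barrier. At such an early saddle point, C1-C8 should still be long. C5-S4 should be stretched only moderately from its normal length.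

Energy comes next, starting from the two ends of the step. The level is ωB97M-V/def2-TZVP//B3LYP-D3(BJ)/def2-SVP in the gas phase and the energies are given in electronic energy, unless something else is named; a barrier is counted from the reactant at its lowest located minimum. The step as a whole comes with a -54.2 kcal/mol reaction energy in electronic energy between the separate, relaxed molecules of the two sides at ωB97M-V/def2-TZVP//B3LYP-D3(BJ)/def2-SVP in the gas phase.

Now the climb to the saddle point. With the saddle point and the minima on both sides kept as optimised at B3LYP-D3(BJ)/def2-SVP, the barrier in electronic energy above the reactant at its lowest located minimum in the gas phase comes to 2.0 kcal/mol at B3LYP-D3(BJ)/def2-SVP, 2.5 kcal/mol at B3LYP/6-31G(d), 6.3 kcal/mol at M06-2X/def2-TZVP, 7.2 kcal/mol at ωB97X-D/def2-TZVP and 6.9 kcal/mol at ωB97M-V/def2-TZVP. The blind forecast of 13.0 kcal/mol for the barrier in electronic energy above the reactant at its lowest located minimum at ωB97M-V/def2-TZVP//B3LYP-D3(BJ)/def2-SVP in the gas phase was 6.1 kcal/mol too high.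

Then the geometry of the two bonds around which the step is drawn. The bond that breaks has a C5-S4 distance of 1.99 Å at the reactant end of the path, and the saddle point shows a C5-S4 distance of 2.31 Å at the transition state. On this bond, the forecast of 2.28 Å for C5-S4 was 0.03 Å too short, which counts as a hit. The bond that forms has a C1-C8 distance of 1.54 Å at the product end of the path, and the saddle point shows a C1-C8 distance of 2.87 Å at the transition state. The forecast of 2.30 Å for C1-C8 was 0.57 Å too short.

The last question is where the saddle point stands along the path. Bond orders are Wiberg bond orders in the IAO basis and charges are IAO charges, at B3LYP-D3(BJ)/def2-SVP. C8 and S4 start with -0.77 e on C8 at the reactant end of the path and 0.70 e on S4. The saddle point then carries -0.65 e on C8 at the transition state and 0.56 e on S4. In the same structure the forming and breaking bonds show a C1-C8 bond order of 0.18 and a C5-S4 bond order of 0.40. Around them stand a C3-C5 bond order of 1.26, a C1-C3 bond order of 1.68 and an S4-C8 bond order of 1.37. C1-C8 has made 14% of its change in bond order, and C5-S4 has made 39% of its change in bond order. On average the two forming and breaking bonds stand at 26% of their change in bond order. The blind forecast that the transition state would be early holds: the saddle point is early.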